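`c1coc([C:9]([CH:8]=[CH2:4])=[O:7])c1.C1C[CH:2]=[CH:1]O1`

Notes to self, drawing first: a furan ring sits on the carbonyl carbon C9, the vinyl group of C8 and C4 stands on the other side of C9, and in the second molecule the ring oxygen sits on C1 and a ring methylene on C2: `c1coc([C:9]([CH:8]=[CH2:4])=[O:7])c1.C1C[CH:2]=[CH:1]O1>>c1coc([C:9]2=[CH:8][CH2:4][C@@H:2]3CCO[C@@H:1]3[O:7]2)c1`.

As drawn, from left to right, this step is a hetero-Diels-Alder reaction of a heterodiene with an alkene.

The heterodiene is `[CH2:4]=[CH:8][C:9](=[O:7])c1ccco1`: its four atoms in a row are O7, C9, C8 and C4, with a double bond from C9 to O7 and another from C8 to C4, and C4 is a bare methylene end. The alkene is `[CH:2]1=[CH:1]OCC1`, a five-membered ring with one oxygen, whose only double bond is C2-C1; C1 and C2 each carry one hydrogen.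

Two bonds form: C4-C2 joins the methylene end to the alkene carbon, and O7-C1 joins the carbonyl oxygen to the carbon that holds the ring oxygen. C9-O7 drops to a single bond, C4-C8 drops to a single bond, C2-C1 drops to a single bond, and C8-C9 rises to a double bond. What is new in `[CH:8]1=[C:9](c2ccco2)[O:7][C@H:1]2OCC[C@H:2]2[CH2:4]1` is a six-membered ring holding O7, fused to the five-membered ring along C2-C1; C1 now bears two oxygens, and C2 bears C4.

The two barriers are taken from the separated molecules; one level serves throughout, B3LYP-D3(BJ)/def2-SVP, for geometries and harmonic frequencies too; free energies are for ideal gases at 1 atm each, 298.15 K; in this class two molecules meet at the saddle point.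

Zero-point energy, thermal enthalpy and entropy all change on the way up; the first two changes, and minus the temperature times the third, make the electronic barrier a free energy of activation.

This step's barrier: 10.4 kcal/mol in electronic energy, 25.3 kcal/mol in free energy; the correction is +14.9 kcal/mol.

+13.9 kcal/mol is the entropy term by itself: where two molecules moved and turned freely, one unit does so at the saddle point, and the rest has become vibration.

Counted over 153 of the class's steps, the correction has a median of +14.6 kcal/mol; the middle four fifths reach from +13.8 kcal/mol to +15.5 kcal/mol; the step told here lies inside that range.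

The rule to carry over: electronic barrier plus 14.6 kcal/mol gives the barrier in free energy, within 0.9 kcal/mol for at least four in five counted steps.

Here: 25.0 kcal/mol by the sum, 25.3 kcal/mol by the calculation: 0.3 kcal/mol apart, inside the margin.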